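The forecaster saw the drawn structures, the list of bonds that change, and the level and medium at which an answer was wanted; it saw no number of the calculation. The reactant is `C=C(C)C/C=C/O`, with labels `C[C:5](=[CH2:6])[CH2:3]/[CH:1]=[CH:8]/O`. A methylene carbon, C3, joins two alkene units. On one side stands C5, which bears a methyl group and the terminal methylene C6. On the other side stands C1, doubly bonded to C8, and C8 carries a hydroxy group and the hydrogen H8. The products are `[CH2:3]=[C:5](C)[CH3:6]` and `[CH:1]#[C:8]O`. To reach them, H8-C8 breaks, C6-H8 forms, and C3-C1 breaks. In the drawn structures C5-C3 rises to a double bond and C6-C5 drops to a single bond, while C8 and C1 end up joined by a triple bond. The reacting atoms C6, C5, C3, C1, C8 and H8 form a ring of six atoms at the transition state.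

The forecaster reasoned that the cost would be set by what has to be broken. It reasoned that a hydrogen on an alkene carbon should be strongly held. The forecaster judged that an alkyne bearing a hydroxy group would be a less comfortable arrangement of the same atoms than the enol of the reactant. From this it expected an endothermic step, and it expected a transition state lying toward the product side. The methyl group on C5 and the hydroxy group on C8 were expected to help only slightly, so the forecaster expected a barrier above that of ordinary steps of this type. For the hydrogen in flight, the forecaster expected a new bond to C6 already close to a normal bond, and it expected the old bond to C8 to be clearly stretched.

Now the calculation. On the course of the reaction, the path runs in one stage. At the saddle point it gives lengths of 1.25 Å for C6-H8 and 1.55 Å for H8-C8 and 2.16 Å for C3-C1 at the transition state. For reference, the hydrogen starts from H8-C8 measuring 1.09 Å at the reactant end of the path, beside C3-C1 measuring 1.51 Å. It ends in C6-H8 measuring 1.10 Å at the product end of the path. How far each bond has changed calls for a convention: bond orders are Wiberg bond orders in the IAO basis and charges are IAO charges, at B3LYP-D3(BJ)/def2-SVP. On that scale, C6-H8 stands at 67% of its change in bond order at the transition state, and H8-C8 stands at 70% of its change in bond order. For the carbon-carbon bond, C3-C1 stands at 62% of its change in bond order. Over all of them, the three forming and breaking bonds have made 66% of their change in bond order on average. The calculation also gives a synchronicity of 0.97 at the transition state. The migrating hydrogen carries a charge of 0.15 e on H8 at the reactant end of the path and a charge of 0.14 e on H8 at the transition state.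

The energies need a convention as well: unless something else is named, an energy here is an electronic energy at ωB97M-V/def2-TZVP on geometries from B3LYP-D3(BJ)/def2-SVP in the gas phase, and a barrier is counted from the minimum at the reactant end of the path. Across the methods, the same saddle point gives a barrier in electronic energy above the minimum at the reactant end of the path in the gas phase of 76.4 kcal/mol at B3LYP-D3(BJ)/def2-SVP, 79.3 kcal/mol at M06-2X/def2-TZVP and 81.0 kcal/mol at ωB97M-V/def2-TZVP. For the change from reactant to products the calculation gives a reaction energy of 43.2 kcal/mol in electronic energy between the minima at the two ends of the path at ωB97M-V/def2-TZVP//B3LYP-D3(BJ)/def2-SVP in the gas phase.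

The guesses can now be taken one by one. On the position of the saddle point: the blind forecast that the transition state would be late holds: the saddle point is late. On the new bond to hydrogen: the blind forecast of 1.30 Å for C6-H8 at the transition state came out 0.05 Å too long, which counts as a hit. On the old bond to hydrogen: the forecast of 1.50 Å for H8-C8 came out 0.05 Å too short, which counts as a hit. On the height of the climb: the blind forecast of 62.0 kcal/mol for the barrier in electronic energy above the minimum at the reactant end of the path at ωB97M-V/def2-TZVP//B3LYP-D3(BJ)/def2-SVP in the gas phase came out 19.0 kcal/mol too low.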